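Which bonds change in `c1cc([B:6](c2ccoc2)[CH:4]2[CH:2]=[CH:9][CH:3]=[CH:7]2)co1>>c1cc([B:6](c2ccoc2)[CH:2]2[CH:9]=[CH:3][CH:7]=[CH:4]2)co1`, and how high is the barrier of this step?

The bond B6-C4 has to break and the bond B6-C2 has to form. As drawn, from left to right, this step is a [1,5]-sigmatropic shift of a boryl group around a cyclopentadiene ring. The molecules on the two sides of this step are the same, though atoms have changed places: the step is degenerate.

Start with the reactant. It holds a five-membered carbon ring with one saturated carbon, C4, which carries a hydrogen and the boron atom B6. Going round from C4, the ring runs through C2, C9, C3 and C7 and closes back on C4, with one double bond between C2 and C9 and another between C3 and C7. Each of these four carbons bears one hydrogen. The boron atom has three neighbours and no formal charge: C4 and one carbon from each of two furan rings. Each furan is bonded to boron through the ring carbon that stands one carbon away from the oxygen. C2 is a direct ring neighbour of C4, so the boron atom passes to the adjacent ring carbon.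

In the product, C2 is the saturated carbon, carrying its hydrogen and B6. C2-C9 drops to a single bond and C3-C7 drops to a single bond, while C9-C3 rises to a double bond and C4-C7 rises to a double bond. C4 bears its hydrogen and no boron.

The geometries come from B3LYP-D3(BJ)/def2-SVP; the barriers, electronic energies in the gas phase, count from the reactant at its lowest located minimum. At B3LYP-D3(BJ)/def2-SVP this step's barrier is 6.8 kcal/mol, at ωB97M-V/def2-TZVP 6.3 kcal/mol: a move by -0.5 kcal/mol. Computed alike, 92 steps of its class show a median move of -0.7 kcal/mol; between -2.2 kcal/mol and +0.2 kcal/mol fall eight of ten moves: this step lies inside that span. The class moves by -0.7 kcal/mol in the median, by less than its allowance; on a single step the median may help or not; the ωB97M-V/def2-TZVP barrier of a next step computed alike is estimated from its B3LYP-D3(BJ)/def2-SVP barrier by adding the class's median, and 1.5 kcal/mol is the allowance: eight of ten or more of the counted steps lay inside. Left as it stands, this step's 6.8 kcal/mol at B3LYP-D3(BJ)/def2-SVP lies 0.5 kcal/mol from its barrier at ωB97M-V/def2-TZVP; with the median added the sum reads 6.1 kcal/mol and misses by 0.2 kcal/mol: within the allowance. This step does not belong to the 92 steps counted.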